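The bonds to be broken and made are named by the atom labels of `CC[C@@:5]1(C2CC2)[CH2:1][C:3](=O)[O:6]1>>CC[C:5](C1CC1)=[CH2:1].O=[C:3]=[O:6]`. As drawn, from left to right, this step is a loss of carbon dioxide from a beta-lactone ([2+2] cycloreversion to an alkene). The reactant is a beta-lactone whose four-membered ring runs from C5 through C1, C3 and O6 back to C5. C1 is a methylene carbon. C3 is the carbonyl carbon and carries an exocyclic oxygen by a double bond. O6 is the ring oxygen. C5 is a stereocentre: beyond its ring partners C1 and O6, it bears an ethyl group and a cyclopropyl group. Two bonds break, C1-C3 and C5-O6. C1-C5 rises to a double bond, and O6-C3 rises to a double bond. Two molecules result. One is the alkene `[CH2:1]=[C:5](CC)C1CC1`, in which C1 is a terminal methylene and C5 is a trigonal carbon and no longer a stereocentre. The other is carbon dioxide, `O=[C:3]=[O:6]`, in which C3 is bonded to O6 and the former carbonyl oxygen. Barriers are told in electronic energy, at B3LYP-D3(BJ)/def2-SVP; every structure stays as optimised in the gas phase; a solvent model changes the energy alone; the zero of every barrier is the reactant at its lowest located minimum. From the gas phase to a conductor-like polarizable continuum model of acetonitrile this step's barrier goes from 31.4 kcal/mol to 23.8 kcal/mol: a change of -7.6 kcal/mol. Among the steps counted for the class, 172 in all, eight of ten shifts lie from -6.8 kcal/mol to -0.6 kcal/mol, around a median of -4.1 kcal/mol; this step belongs to those counted and lies below that span. When a further step of the class is taken up, the class's rule gives that step's barrier in the conductor-like model of acetonitrile as the one in the gas phase less 4.1 kcal/mol; the margin on that is 3.5 kcal/mol, the farthest that the span runs from its median; the margin is as wide as the shift scatters in the class and says nothing of a model's accuracy; at 3.5 kcal/mol the margin is over half of the median's 4.1 kcal/mol: the rule says which way the barrier shifts rather than how far. For the step at hand, 31.4 kcal/mol less 4.1 kcal/mol gives 27.3 kcal/mol, while the conductor-like model of acetonitrile gives 23.8 kcal/mol; the gap, 3.5 kcal/mol, lies inside the margin; without the 4.1 kcal/mol of the rule the gap is 7.6 kcal/mol; the margin goes by the span's longer side, so a step past the end that lies nearer the median may still be inside it.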